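Student: How does this azide get from one end of the carbon chain to the other?

Tutor: Where between reactant and product does the transition state of this shift lie? Let us work toward that from the drawing, `CCC/[CH:5]=[CH:7]\[CH2:9][N:3]=[N+:8]=[N-:4]>>CCC[C@H:5]([CH:7]=[CH2:9])[N:4]=[N+:8]=[N-:3]`.

The step drawn here, read from left to right, is a [3,3]-sigmatropic shift of an allylic azide (Winstein rearrangement).

Take the left side atom by atom. C9 is a methylene carbon bonded to N3, the near end of the azide. C9 is also bonded to C7, and C7 is joined to C5 by the double bond. C5 carries the propyl chain and one hydrogen. The azide runs N3, N8, N4, with the positive formal charge on N8 and the negative one on N4.

On the right side, the azide stands on C5 through N4, the negative formal charge has moved to N3, and the double bond lies between C7 and C9. So N4-C5 forms and N3-C9 breaks. C7-C5 drops to a single bond, and C9-C7 rises to a double bond. All of this happens in the same step, across a chain of atoms that links C5 to C9 through the azide on one side and through C7 on the other.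

That leaves several open questions. How long are the two reacting bonds at the transition state? The optimised structure has lengths of 2.13 Å for N4-C5 and 2.11 Å for N3-C9 at the transition state. For scale, the path offers N3-C9 at 1.48 Å at the reactant end of the path and N4-C5 at 1.50 Å at the product end of the path.

How far has each bond come? Bond orders are Wiberg bond orders in the IAO basis and charges are IAO charges, at B3LYP-D3(BJ)/def2-SVP. The forming bond shows a bond order of 0.34 for N4-C5 at the transition state, and the breaking bond shows a bond order of 0.36 for N3-C9. As a share of the whole change, N4-C5 has covered 37% of the way to its product bond order, and N3-C9 has covered 62% of the way to its product bond order. At the transition state, N4-C5 is less advanced than N3-C9. The two bonds carry a synchronicity of 0.74 at the transition state.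

What of the carbon backbone? Here the calculation has a bond order of 1.48 for C9-C7 at the transition state and a bond order of 1.43 for C7-C5.

And the azide, drawn with two double bonds on both sides? Its central atom shows a bond order of 1.90 for N8-N4 and a bond order of 1.90 for N3-N8.

Which azide end carries the charge along the way? For N4 we find -0.20 e on N4 at the reactant end of the path, beside -0.31 e on N4 at the transition state. For N3 we find -0.30 e on N3 at the reactant end of the path, beside -0.30 e on N3 at the transition state.

Now the answer to the opening question: on average the two forming and breaking bonds stand at 49% of their change in bond order. This is a central transition state, and the path has a single stage.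

How high does that point stand? Unless something else is named, barriers are counted from the reactant at its lowest located minimum and given in enthalpy, in the gas phase, at ωB97M-V/def2-TZVP//B3LYP-D3(BJ)/def2-SVP. Reaching the transition state takes a 25.3 kcal/mol barrier in enthalpy above the reactant at its lowest located minimum at ωB97M-V/def2-TZVP//B3LYP-D3(BJ)/def2-SVP in the gas phase.

Where does the step end? It ends with a -0.5 kcal/mol reaction energy in enthalpy between the reactant and the product, each at its lowest located minimum at ωB97M-V/def2-TZVP//B3LYP-D3(BJ)/def2-SVP in the gas phase.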